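The forecaster thought at once of a four-membered arrangement of the reacting atoms, and it reasoned that such a four-centre rearrangement should carry a high barrier.

The structures themselves set the task. The reactant `CO[CH:3]([CH:5]=O)[CH2:7][NH:4]N` bears a methoxy group and a formyl group on C3, and C3 is bonded to the methylene carbon C7, which holds the hydrazine nitrogen N4. The products are `CO[CH:3]=[CH2:7]` and `N[NH:4][CH:5]=O`. Between these pictures N4-C5 forms. C3-C5 breaks. C7-N4 breaks. C3-C7 rises to a double bond. The four atoms C3, C5, N4 and C7 make up the ring of the transition state.

The forecaster argued that the neighbouring amino nitrogen should make N4 a good nucleophile, so that the new bond to the aldehyde carbon could begin as a nucleophilic addition. It reasoned that the methoxy group would support the developing double bond and would help the carbon-carbon cleavage. The forecaster judged that these two effects should soften the cost of the four-centre geometry, and it expected that geometry to stay the dominant term in the barrier. The forecaster held that the gain of an amide-type bond should leave the two sides close in energy, so that the transition state would be neither early nor late. For the geometry, the forecaster pictured the breaking bond from C7 to N4 as stretched well past a single bond. It expected the forming bond from N4 to C5 to be somewhat shorter than that, since the nitrogen should already be engaging the carbonyl carbon. The forecaster concluded that both partial bonds would stand near the middle of their change.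

Next to this stands the saddle point of the calculation. Its geometry shows N4-C5 at 1.58 Å and C3-C5 at 1.90 Å and C7-N4 at 2.01 Å at the transition state. For what follows on bonding, charges are IAO charges and bond orders are Wiberg bond orders in the IAO basis, at B3LYP-D3(BJ)/def2-SVP on the data set's geometries. The calculation gives N4-C5 with a bond order of 0.80 at the transition state, C3-C5 with a bond order of 0.49 and C7-N4 with a bond order of 0.42. The fourth bond of the ring appears as C3-C7 with a bond order of 1.26. On how far each has come: N4-C5 has made 58% of its change in bond order, and C7-N4 has made 58% of its change in bond order. For the carbon-carbon bond, C3-C5 has made 46% of its change in bond order. As an average, the three forming and breaking bonds have made 54% of their change in bond order on average, and the calculation gives a synchronicity of 0.93 at the transition state.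

The question of height needs a convention: unless something else is named, an energy here is an electronic energy at B3LYP-D3/TZVP in the gas phase, and a barrier is counted from the reactant as the data set optimised it on its own. The energies are the RGD1 data set's own, at B3LYP-D3/TZVP; the set assigned the saddle point to this reaction with a trained classifier and reports no path followed from it at a DFT level; bond orders and charges are ours, at B3LYP-D3(BJ)/def2-SVP on the data set's geometries. The calculation gives a barrier of 60.0 kcal/mol in electronic energy at B3LYP-D3/TZVP in the gas phase (above the reactant as the data set optimised it on its own). Between the two sides it gives a reaction energy of -4.3 kcal/mol in electronic energy at B3LYP-D3/TZVP in the gas phase (between the molecules of the two sides, each as the data set optimised it on its own). For the back reaction it gives a reverse barrier of 64.2 kcal/mol in electronic energy at B3LYP-D3/TZVP in the gas phase (above the separate products, each as the data set optimised it on its own).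

The verdicts can now be taken item by item. On the height: the blind forecast of 50.0 kcal/mol for the barrier in electronic energy at B3LYP-D3/TZVP in the gas phase (above the reactant as the data set optimised it on its own) came out 10.0 kcal/mol too low. On the forming bond: the blind forecast of 1.85 Å for N4-C5 at the transition state came out 0.27 Å too long. On the breaking carbon-nitrogen bond: the forecast of 2.05 Å for C7-N4 came out 0.04 Å too long, which counts as a hit. On the position of the saddle point: the blind forecast that the transition state would be central holds: the saddle point is central.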